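Bonds to track in `CCC[C:2]#[N+:7][S-:3].FC(F)(F)[N:9]=[CH2:1]>>CCC[C:2]1=[N:7][S:3][N:9](C(F)(F)F)[CH2:1]1`: C2-C1 and S3-N9 have to form. Nothing drawn has to break outright, but C2-N7 goes from triple to double and C1-N9 drops to a single bond. The product carries a five-membered ring. As drawn, from left to right, this step is a 1,3-dipolar cycloaddition of a nitrile sulfide to an imine. This way round is one of two ways in which these two partners could add; calculation alone does not settle which way such partners take in an experiment. Partner A is `CCC[C:2]#[N+:7][S-:3]`, which bears C2, S3 and N7, and partner B is `[CH2:1]=[N:9]C(F)(F)F`, which bears C1 and N9. The propyl chain stands on C2, the trifluoromethyl group stands on N9, and C1 is a methylene end. Sulfur sits at the terminus of partner A, bonded only to N7. Open questions: does the path pause anywhere between its two ends, how far have the new bonds come at the saddle point, which partner gives electrons, and what does bending each partner cost?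

Start with the shape of the path: the path has a single stage. Now the geometry of the saddle point. The optimised structure has lengths of 2.08 Å for C2-C1 and 2.66 Å for S3-N9 at the transition state. The yardstick is a C2-C1 distance of 1.53 Å at the product end of the path and an S3-N9 distance of 1.77 Å. Next, how far each bond has come. Charges are IAO charges and bond orders are Wiberg bond orders in the IAO basis, at B3LYP-D3(BJ)/def2-SVP. Of the new bonds, C2-C1 stands at 38% of its change in bond order at the transition state, and S3-N9 stands at 24% of its change in bond order. The old bonds carry a bond order of 2.10 for C2-N7 and a bond order of 1.56 for C1-N9. Where does that leave the saddle point between reactant and product? This is an early transition state, and on average the two forming bonds stand at 31% of their change in bond order at the transition state.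

Now the direction of electron flow. Two frontier pairings exist, one for each direction. The gap from the HOMO of partner A to the LUMO of partner B at B3LYP-D3(BJ)/def2-SVP, 4.0 eV, is smaller than the gap from the HOMO of partner B to the LUMO of partner A at B3LYP-D3(BJ)/def2-SVP, 8.1 eV. The sulfur terminus gives a second view, with S3 with a charge of -0.13 e at the reactant end of the path, then S3 with a charge of 0.16 e at the transition state. On the carbon end of partner B, the calculation has C1 with a charge of -0.04 e at the reactant end of the path, then C1 with a charge of -0.13 e at the transition state.

What does it take to bend each partner into its saddle-point shape? The setting, unless another is named: free energy (low modes after Grimme, 1 atm), M06-2X/def2-TZVP//B3LYP-D3(BJ)/def2-SVP, the gas phase, with a barrier measured from the separated molecules. In the calculation, the electronic distortion energy of partner B at B3LYP-D3(BJ)/def2-SVP in the gas phase, 8.0 kcal/mol, is smaller than that of partner A, 15.8 kcal/mol. Set against that stands an electronic interaction energy of -19.1 kcal/mol between the two distorted partners at the transition state at B3LYP-D3(BJ)/def2-SVP in the gas phase. And the climb itself? The calculation gives a 27.0 kcal/mol barrier at M06-2X/def2-TZVP//B3LYP-D3(BJ)/def2-SVP in the gas phase, in free energy (low modes after Grimme, 1 atm), above the separated molecules. Where does the step end? It closes with a -16.6 kcal/mol reaction energy at M06-2X/def2-TZVP//B3LYP-D3(BJ)/def2-SVP in the gas phase, in free energy (low modes after Grimme, 1 atm), between the separate, relaxed molecules of the two sides.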